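For the step `C[C:2](=[CH:8]/N)/[C:3](N)=[C:6](\C)N>>C[C:2]1=[C:3](N)[C:6](C)(N)[CH:8]1N`, the question is how high the barrier is, how long the forming bond is at the transition state, and where that transition state lies on the path.

On seeing the structures, the forecaster thought of a conjugated four-carbon chain whose two ends, C6 and C8, would join. The forecaster reasoned that this was a thermal electrocyclic closure of a diene to a cyclobutene. It pictured four electrons moving through a single cyclic transition state, with the chain ends twisting in a conrotatory sense and the new bond starting at long range. It thought the amino groups on C8, C3 and C6 were conjugated with the double bonds. The forecaster argued that the amino groups on C6 and C8 would lose this conjugation once those carbons became saturated. It concluded that the closure would trade delocalised stabilisation for a four-membered ring, and that the step would be clearly uphill. The forecaster judged that donor groups at the chain ends would do little to ease the closure. It expected the end substituents and the methyl group on C6 in particular to resist the twist. The barrier should therefore lie in the usual region for this kind of closure, somewhat on the high side. The forecaster reasoned that the cost of the ring would mount as the ends approached. It inferred from the uphill balance that the transition state would be late, on the product side of the path. It expected C6-C8 there to be inside van der Waals contact and still longer than a full single bond.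

The drawn structures fix the bookkeeping. C8 bears an amino group, C2 a methyl group, C3 an amino group, and C6 a methyl group and an amino group. Between them, C6-C8 is the new bond, C3-C6 and C2-C8 each drop to a single bond, and C3-C2 rises to a double bond. Four carbons, C2, C3, C6 and C8, make up the ring of the product.

The geometry of the path comes before its energies. Along the path the bonds change in one stage. The calculation shows C6-C8 measuring 1.60 Å at the product end of the path, and the optimised structure of the saddle point has C6-C8 measuring 2.25 Å at the transition state. The forecast of 2.15 Å for C6-C8 was 0.10 Å too short, which counts as a hit.

Charges are IAO charges and bond orders are Wiberg bond orders in the IAO basis, at B3LYP-D3(BJ)/def2-SVP. The ring bond carries a C6-C8 bond order of 0.41 at the transition state, and C6-C8 has made 43% of its change in bond order. The other three bonds show a C3-C6 bond order of 1.21, a C3-C2 bond order of 1.46 and a C2-C8 bond order of 1.27. Concerning the position of the saddle point on the path, the blind forecast that the transition state would be late does not hold: the saddle point is central.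

The charges of the joining atoms complete the structural account, beginning with C6 with a charge of 0.04 e at the reactant end of the path and C6 with a charge of 0.06 e at the transition state. Its partner has C8 with a charge of -0.04 e at the reactant end of the path and C8 with a charge of -0.04 e at the transition state.

For the energetics, the level is ωB97M-V/def2-TZVP//B3LYP-D3(BJ)/def2-SVP in the gas phase and the energies are given in electronic energy, unless something else is named; a barrier is counted from the minimum at the reactant end of the path. The closure has a reaction energy in electronic energy between the minima at the two ends of the path at ωB97M-V/def2-TZVP//B3LYP-D3(BJ)/def2-SVP in the gas phase that comes to 4.5 kcal/mol. Keeping the structures of the saddle point and of the minima on both sides as B3LYP-D3(BJ)/def2-SVP gave them, the barrier in electronic energy above the minimum at the reactant end of the path in the gas phase is 39.9 kcal/mol at B3LYP-D3(BJ)/def2-SVP, 43.6 kcal/mol at M06-2X/def2-TZVP and 42.1 kcal/mol at ωB97M-V/def2-TZVP. The blind forecast of 40.0 kcal/mol for the barrier in electronic energy above the minimum at the reactant end of the path at ωB97M-V/def2-TZVP//B3LYP-D3(BJ)/def2-SVP in the gas phase was 2.1 kcal/mol too low.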